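Shown `[CH:7](=[CH:3]\CSC)/C(=O)OC.[CH:1]1=[CH:4]C[CH:9]=[CH:2]1.FC(c1cc(NC(=S)Nc2cc(C(F)(F)F)cc(c2)C(F)(F)F)cc(C(F)(F)F)c1)(F)F>>[C@@H:9]12C[C@@H:4]([CH:1]=[CH:2]1)[C@@H:3](CSC)[C@@H:7]2C(OC)=O.c1(C(F)(F)F)cc(cc(NC(Nc2cc(cc(c2)C(F)(F)F)C(F)(F)F)=S)c1)C(F)(F)F`, the forecaster thought that the diaryl thiourea would hold the ester carbonyl oxygen through its two nitrogen-bound hydrogens. The forecaster was given the drawings, the bonds that change, the method and the questions, but no number. It reasoned that this contact would make the beta carbon C3 the more electrophilic end of the alkene. The forecaster expected C3-C4 to run ahead of C7-C9 in a single asynchronous step. It reasoned that the contact would increase this imbalance. But the methylthiomethyl group on C3 should limit how far C3-C4 could advance, the forecaster argued. The forecaster expected a moderate gap between the two lengths.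

For the barrier, the forecaster reasoned from an unactivated acrylic ester with cyclopentadiene. To the forecaster, the substituent at C3 should raise that barrier by disrupting conjugation and adding cost, though the first reason is mistaken, as this group leaves the alkene conjugated with the ester. It expected the thiourea to give energy back in the gas phase through its contacts to the negative charge developing on the carbonyl oxygen. The forecaster judged that counting from partners in contact would remove a stabilisation that might otherwise lower the apparent barrier.

Read off the drawing, C3-C4 and C7-C9 form, C7-C3 becomes single, C4-C1 and C2-C9 drop to single bonds, and C1-C2 becomes a double bond.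

The drawing shows a Diels-Alder reaction of an unsaturated carbonyl compound with a thiourea beside it.

A neural network potential named OrbMol v2 produced both geometries and energies. The potential approximates ωB97M-V with def2-TZVPD. Energies and geometries both carry a correction from a small network trained on related steps at the potential's target DFT level.

For the energies, counting starts at the minimum at the start of the path, in gas-phase electronic energy; at the reactant end the molecules lie together as one complex. For the step as a whole, the calculation shows an energy of reaction of -23.6 kcal/mol between the path's two minima, the products lying together as one complex. The saddle point carries a 19.4 kcal/mol barrier. The blind forecast of 17.0 kcal/mol for the barrier lies 2.4 kcal/mol under the calculated value. The start is one located arrangement of the partners, in one conformer, which need not be the lowest.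

The bond orders are Wiberg values, taken from GFN2-xTB. The two forming bonds show a bond order of 0.41 for C3-C4 at the saddle and a bond order of 0.22 for C7-C9. The carbon-carbon double bond of the substrate has a bond order of 1.42 for C7-C3. The cyclopentadiene ring offers a bond order of 1.41 for C4-C1, a bond order of 1.39 for C1-C2 and a bond order of 1.51 for C2-C9.

The two new bonds appear with a C3-C4 length of 1.56 Å in the path's last minimum and C7-C9 at 1.58 Å in the path's last minimum. The optimised transition state has C3-C4 of length 2.07 Å. The forecast of 2.10 Å for C3-C4 is 0.03 Å longer than the calculated value. The other forming bond stands with a C7-C9 distance of 2.40 Å at the transition state. The forecast of 2.45 Å for C7-C9 is 0.05 Å longer than the calculated value. Not drawn is a hydrogen bond at all three points, from a hydrogen on nitrogen of the diaryl thiourea to a carbonyl oxygen. The carbonyl group on the alkene lies away from the diene (exo), and the other approach is not told here.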